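Which bonds have to be made and broken in `C[c:2]1[n:4][n:6](C2OCCO2)[c:3](=O)[o:5]1>>C[C:2]#[N+:4][N-:6]C1OCCO1.O=[C:3]=[O:5]`?

Two bonds break, C2-O5 and N6-C3, and no new bond forms. As drawn, from left to right, this step is a loss of carbon dioxide from a 1,3,4-oxadiazol-2(3H)-one to a nitrile imine. Take the reactant atom by atom. It is a five-membered ring of C2, N4, N6, C3 and O5. C2 stands between N4 and O5 and carries a methyl group. N4 bears no substituent. C3 stands between N6 and O5 and carries a carbonyl oxygen outside the ring, an atom without a label. N6 carries another five-membered ring, made of three carbons and two oxygens and joined through the carbon that lies between those two oxygens. Breaking C2-O5 and N6-C3 opens the reacting ring into two molecules. One of them, `C[C:2]#[N+:4][N-:6]C1OCCO1`, is built on the open chain of C2, N4 and N6: the methyl group stands on C2, C2-N4 is a triple bond, N4 has a formal positive charge, and N6 has a formal negative charge. The other, `O=[C:3]=[O:5]`, holds C3, its carbonyl oxygen and O5, and C3-O5 is a double bond there.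

Barriers are heights above the reactant at its lowest located minimum; barriers are told in electronic energy, at B3LYP-D3(BJ)/def2-SVP; every structure stays as optimised in the gas phase; a solvent model changes the energy alone. This step's barrier is 53.9 kcal/mol in the gas phase and 50.9 kcal/mol in a conductor-like polarizable continuum model of toluene, a shift of -3.0 kcal/mol with the change of medium. In the class as counted, 111 steps, the median of the shifts is -2.1 kcal/mol, and -2.8 kcal/mol to -1.4 kcal/mol is the span of eight in ten; this step belongs to those counted and lies below that span. For a further step that belongs to this class, the barrier in the gas phase less 2.1 kcal/mol serves as the estimate of the one in the conductor-like model of toluene; the margin on that is 0.7 kcal/mol, the span's greatest distance from the median; what the margin covers is the shift's spread among the counted steps, not a model's error. On the present step 53.9 kcal/mol less 2.1 kcal/mol comes out at 51.8 kcal/mol, and the calculation in the conductor-like model of toluene has 50.9 kcal/mol; the two lie 0.9 kcal/mol apart, outside the margin; without the 2.1 kcal/mol of the rule the gap is 3.0 kcal/mol.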